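The reaction as drawn is `C(=C\c1c(n(c2c(c1)cccc2)C[C:9]#[CH:5])=O)/C(/C=C(/C=C/c1ccc(O)c(OC)c1)O)=O.[N:6](C1CCCCC1)=[N+:8]=[N-:4]>>C1CCC(CC1)[n:6]1[n:8][n:4][cH:5][c:9]1Cn1c(c(cc2ccccc21)/C=C/C(=O)/C=C(O)/C=C/c1cc(OC)c(O)cc1)=O`. In the substrate, a terminal alkyne, C9 triple-bonded to C5, is tied through a methylene group to the ring nitrogen of a fused ring system. That ring system also bears a long unsaturated chain, which ends in a ring with a hydroxy and a methoxy group. In the azide, N6 carries the cyclohexyl ring, N8 stands in the middle and N4 is the terminal atom. In the product, C5-N4 and C9-N6 are new bonds, and C5, C9, N6, N8 and N4 make up a triazole ring.

This is a cycloaddition of an azide to a terminal alkyne that gives the 1,5-triazole.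

What should such a step cost? The forecaster saw the structures, the changing bonds, the method and the questions, and no number. The forecaster reasoned that the methylene group insulated the alkyne from the long chain. It reasoned that the chain would give the step no electronic activation. The forecaster expected azide and alkyne to have to bend away from their linear shapes, with little offset from interaction energy. A small extra cost was expected from the cyclohexyl group on N6 facing the substituent on C9. The forecaster judged the barrier from these costs.

How long should the two new bonds be at the transition state? The forecaster reasoned that the bond at the substituted nitrogen would run ahead of the one at the terminal nitrogen. It expected the cyclohexyl group and the methylene link to hold C9-N6 back somewhat. The forecaster concluded that C5-N4 should be slightly longer than C9-N6.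

How high does the barrier lie? The zero is the complex of both partners, in gas-phase electronic energy. OrbMol v2 (a neural network potential) yielded both geometries and energies. The potential approximates ωB97M-V/def2-TZVPD. A small network trained on related steps at the potential's target DFT level corrected geometries and energies alike. The calculation gives an activation barrier of 23.4 kcal/mol. The blind forecast of 23.0 kcal/mol for the barrier lay 0.4 kcal/mol too low. Just one starting arrangement and conformer of the partners was followed.

What does the step release overall? It comes with a -71.3 kcal/mol reaction energy between the two end minima.

Now the bonds themselves. GFN2-xTB yielded both the charges and the Wiberg bond orders. The saddle point has C5-N4 with a bond order of 0.31 at the saddle and C9-N6 with a bond order of 0.23. Beside these stand C5-C9 with a bond order of 2.57, N6-N8 with a bond order of 1.50 and N8-N4 with a bond order of 2.03.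

Which way does charge move between the partners? The substrate has given up electron density at the transition state, and the cyclohexyl azide has taken up electron density at the saddle point.

Last come the distances. The optimised product has C5-N4 at 1.35 Å in the path's last minimum and a C9-N6 distance of 1.35 Å at the product end.

The saddle point shows C5-N4 measuring 2.07 Å at the saddle point. The forecast of 2.18 Å for C5-N4 came out 0.11 Å too long.

The other new bond has C9-N6 at 2.19 Å in the transition state. The guess of 2.10 Å for C9-N6 ended up 0.09 Å too short.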